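I start from the drawing: `C/[N:9]=[N+:3](\C)[N-:7]C(=O)C(F)(F)F.C[Se][CH:1]=[CH2:2]>>C[Se][C@@H:1]1[N:9](C)[N:3](C)[N:7](C(=O)C(F)(F)F)[CH2:2]1`.

The first thought on these structures would be a chain of three nitrogens meeting an electron-rich alkene. As drawn, from left to right, this step is a 1,3-dipolar cycloaddition of an azimine to an alkene. Partner A is `C/[N:9]=[N+:3](\C)[N-:7]C(=O)C(F)(F)F`, which bears N3, N7 and N9, and partner B is `[CH2:2]=[CH:1][Se]C`, which bears C1 and C2.

I read the drawing before I go on. N3 carries the formal positive charge and a methyl group. N9 carries a methyl group and is double-bonded to N3. N7 carries the formal negative charge and the trifluoroacetyl group. C1 carries the methylseleno group. C2 is the methylene end of the alkene. Two bonds form: N9-C1 and N7-C2. N9-N3 drops to a single bond. C1-C2 drops to a single bond. A ring of five atoms closes. I commit to that connectivity and move on.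

Now I follow the forecaster's line. The forecaster reasoned that the alkene would donate from its highest occupied orbital into the empty orbital of the dipole. The forecaster argued that the trifluoroacetyl group would gather the accepting character near N7, which is probably mistaken, as the empty orbital should be larger on N9. On the forecaster's premise, the methyl group on N9 should leave that end less electrophilic, though it is probably the more electrophilic end. Selenium donation should put the largest donor coefficient on C2. The forecaster concluded that N7 and C2 would have the best overlap. It expected N7-C2 to be the shorter forming bond at the transition state and N9-C1 the longer one. The forecaster judged the barrier from the pairing of an activated dipole with a good donor. The forecaster pictured a transition state of roughly central development.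

Now I open the calculation. I go to the saddle point itself. Its reacting atoms form a ring of five atoms, in an exo arrangement. I take the selenium-bearing end. The optimised structure has an N9-C1 distance of 2.20 Å at the transition state. The forecast of 2.35 Å for N9-C1 is 0.15 Å longer than the calculated value and counts as a hit. Now the methylene end. It comes in with an N7-C2 distance of 2.15 Å. The forecast of 2.05 Å for N7-C2 is 0.10 Å shorter than the calculated value and counts as a hit. I set the two against each other. N7-C2 at the transition state, 2.15 Å, is shorter than N9-C1, 2.20 Å. I still need the endpoint of these bonds. The path ends with an N9-C1 distance of 1.45 Å at the product end of the path and an N7-C2 distance of 1.47 Å.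

Lengths tell me where the atoms are. Bonding needs its own scale. The charges are IAO charges and the bond orders are of Wiberg's kind, in the IAO basis, at B3LYP-D3(BJ)/def2-SVP. The new bonds show N9-C1 with a bond order of 0.33 at the transition state and N7-C2 with a bond order of 0.34. Inside the two partners I read N9-N3 with a bond order of 1.34, C1-C2 with a bond order of 1.53 and N3-N7 with a bond order of 1.19. Now I ask how far the new bonds have come. N9-C1 has covered 33% of the way to its product bond order, and N7-C2 has covered 35% of the way to its product bond order. On average the two forming bonds stand at 34% of their change in bond order. The blind forecast that the transition state would be central does not hold: this is an early transition state. Along the path the bonds change in one stage. Along the path N7-C2 and N9-C1 change together.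

Next I follow the charge between the two molecules. Partner B has given up 0.08 e of charge at the transition state. Partner A has taken up 0.08 e of charge at the transition state. Then I check one atom on each side. At the methylene end I compare C2 with a charge of -0.30 e at the reactant end of the path with C2 with a charge of -0.24 e at the transition state. On the nitrogen chain I compare N7 with a charge of -0.32 e at the reactant end of the path with N7 with a charge of -0.25 e at the transition state.

I need a convention before I touch any energy. The level is ωB97M-V/def2-TZVP//B3LYP-D3(BJ)/def2-SVP in the gas phase and the energies are given in enthalpy, unless something else is named; a barrier is counted from the separated molecules. I look at the orbitals of the pair. Partner B offers the HOMO of partner B at -5.7 eV at B3LYP-D3(BJ)/def2-SVP. Partner A offers the LUMO of partner A at -2.3 eV at B3LYP-D3(BJ)/def2-SVP. The gap from the HOMO of partner A to the LUMO of partner B at B3LYP-D3(BJ)/def2-SVP, 7.2 eV, is larger than the gap from the HOMO of partner B to the LUMO of partner A at B3LYP-D3(BJ)/def2-SVP, 3.4 eV. Now the balance of the whole step. Across it I find a reaction energy in enthalpy between the separate, relaxed molecules of the two sides at ωB97M-V/def2-TZVP//B3LYP-D3(BJ)/def2-SVP in the gas phase that comes to -41.6 kcal/mol. One question remains: how high is the saddle point? With the saddle point and the minima on both sides kept as optimised at B3LYP-D3(BJ)/def2-SVP, the barrier in enthalpy above the separated molecules in the gas phase comes to 3.7 kcal/mol at B3LYP-D3(BJ)/def2-SVP, 6.8 kcal/mol at M06-2X/6-31G(d), 13.7 kcal/mol at M06-2X/def2-TZVP, 7.6 kcal/mol at ωB97X-D/def2-SVP and 12.1 kcal/mol at ωB97M-V/def2-TZVP. The blind forecast of 14.0 kcal/mol for the barrier in enthalpy above the separated molecules at ωB97M-V/def2-TZVP//B3LYP-D3(BJ)/def2-SVP in the gas phase lies 1.9 kcal/mol over the calculated value and counts as a hit.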